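`CC(=O)/[CH:3]=[N+:2](/C)[O-:4].O=[N+]([O-])[CH:9]=[CH2:1]`

Let us start with the bonds. C3-C9 forms and O4-C1 forms, and that is all that has to be made; as drawn, nothing breaks outright. On the board we have `CC(=O)/[CH:3]=[N+:2](/C)[O-:4]` and `O=[N+]([O-])[CH:9]=[CH2:1]`. C3 carries the acetyl group and is double-bonded to N2, which bears a methyl group, a formal positive charge and the negatively charged O4. In the other molecule C9 carries the nitro group and C1 is the methylene end. When the ring closes, C3-N2 drops to a single bond, and C9-C1 drops to a single bond as well. The product is `CC(=O)[C@H:3]1[N:2](C)[O:4][CH2:1][C@@H:9]1[N+](=O)[O-]`, a ring of five atoms as drawn, with the acetyl and nitro groups on neighbouring carbons. At the saddle point the reacting atoms form a ring of five atoms, and the approach is endo.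

Now the questions. How high is the barrier of this one saddle point? And which number do we mean when we say that? We need a convention before any energy goes on the board: what follows is electronic energy at ωB97M-V/def2-TZVP on geometries from B3LYP-D3(BJ)/def2-SVP in the gas phase wherever nothing else is named, with each barrier counted from the separated molecules.

On that footing we write down a barrier of 6.9 kcal/mol in electronic energy above the separated molecules at ωB97M-V/def2-TZVP//B3LYP-D3(BJ)/def2-SVP in the gas phase. This is the bare starting figure, and from it we walk through the kinds of energy one at a time.

What does the zero-point energy do? Here going from electronic energy to electronic energy with zero-point energy at B3LYP-D3(BJ)/def2-SVP in the gas phase raises the barrier, counted from the separated molecules, by 1.4 kcal/mol. With that correction in place the calculation has a barrier of 8.3 kcal/mol in electronic energy with zero-point energy above the separated molecules at ωB97M-V/def2-TZVP//B3LYP-D3(BJ)/def2-SVP in the gas phase.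

The enthalpy of activation is the heat content of the saddle point, thermal terms included, minus that of the starting molecules. The entry for our step is a barrier of 7.7 kcal/mol in enthalpy above the separated molecules at ωB97M-V/def2-TZVP//B3LYP-D3(BJ)/def2-SVP in the gas phase. Seen from the bare figure, going from electronic energy to enthalpy at B3LYP-D3(BJ)/def2-SVP in the gas phase moves the barrier, counted from the separated molecules, by 0.8 kcal/mol, which counts as about the same.

Then the free energy, where two molecules become one saddle point. How does the number respond? We find that going from electronic energy to free energy (harmonic, 1 atm) at B3LYP-D3(BJ)/def2-SVP in the gas phase raises the barrier, counted from the separated molecules, by 14.6 kcal/mol. The same saddle point now stands at a barrier of 21.5 kcal/mol in free energy (harmonic, 1 atm) above the separated molecules at ωB97M-V/def2-TZVP//B3LYP-D3(BJ)/def2-SVP in the gas phase.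

What of the standard state? Keeping the harmonic treatment, the computed value is a barrier of 19.6 kcal/mol in free energy (harmonic, 1 M) above the separated molecules at ωB97M-V/def2-TZVP//B3LYP-D3(BJ)/def2-SVP in the gas phase.

The remaining choice is how the low modes are handled. At the molar standard state we obtain a barrier of 20.1 kcal/mol in free energy (low modes after Grimme, 1 M) above the separated molecules at ωB97M-V/def2-TZVP//B3LYP-D3(BJ)/def2-SVP in the gas phase. Back at the atmospheric one, the entry that closes our column is a barrier of 22.0 kcal/mol in free energy (low modes after Grimme, 1 atm) above the separated molecules at ωB97M-V/def2-TZVP//B3LYP-D3(BJ)/def2-SVP in the gas phase.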